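`Br[C:7]#[N+:3][O-:8].FC(F)(F)Oc1ccc([C:6]#[N:2])cc1`

Start with what sits on the reacting atoms: a bromine on C7 of one partner, and a benzene ring on C6 of the other, as the reaction shows: `Br[C:7]#[N+:3][O-:8].FC(F)(F)Oc1ccc([C:6]#[N:2])cc1>>FC(F)(F)Oc1ccc(-[c:6]2[o:8][n:3][c:7](Br)[n:2]2)cc1`. As drawn, from left to right, this step is a 1,3-dipolar cycloaddition of a nitrile oxide to a nitrile.

In `[O-:8][N+:3]#[C:7]Br` the chain runs from the bromine to C7, from C7 to N3 by a triple bond, and from N3 to O8. N3 carries the formal positive charge and O8 the formal negative one. Bromine is the one substituent on this small molecule, and it stands directly on a reacting carbon.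

`[N:2]#[C:6]c1ccc(OC(F)(F)F)cc1` is a benzene ring with two groups para to each other. One is the cyano group, with C6 triple-bonded to N2. The other is a trifluoromethoxy group, whose oxygen is attached to the ring and whose carbon bears three fluorines. C6 is bonded directly to a ring carbon, while N2 carries nothing beyond C6. None of the bonds of the trifluoromethoxy group changes.

Two bonds form. C7-N2 joins the bromine-bearing carbon to the cyano nitrogen, and O8-C6 joins the negatively charged oxygen to the cyano carbon. C7-N3, a triple bond as drawn, is a double bond in the product, and the same holds for N2-C6.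

What is new in `FC(F)(F)Oc1ccc(-[c:6]2[n:2][c:7](Br)[n:3][o:8]2)cc1` is a five-membered ring of two carbons, two nitrogens and one oxygen, with no formal charges. In this ring C7 bears the bromine and C6 bears the benzene ring.

Gas phase, electronic energies, barriers from the separated molecules; the geometries come from B3LYP-D3(BJ)/def2-SVP. At B3LYP-D3(BJ)/def2-SVP this step's barrier is 8.5 kcal/mol, at ωB97M-V/def2-TZVP 12.0 kcal/mol: a move by +3.5 kcal/mol. Eight of ten of the 56 steps of its class computed alike show a move between +3.1 kcal/mol and +4.5 kcal/mol, with a median of +3.8 kcal/mol: this step lies inside that span. In eight of ten or more of these steps the class's median, added to the barrier at B3LYP-D3(BJ)/def2-SVP, gave the barrier at ωB97M-V/def2-TZVP to within 0.7 kcal/mol: on a next step of the class computed alike allow for that much. This step's own sum, 12.3 kcal/mol, misses its barrier at ωB97M-V/def2-TZVP by 0.3 kcal/mol: within the allowance; taken as it is, the barrier at B3LYP-D3(BJ)/def2-SVP misses that at ωB97M-V/def2-TZVP by 3.5 kcal/mol; this step is itself among the 56 steps counted.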